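The methyl member: `C[C:9](C)=[N+:7]=[N-:1].C[C:6](C)=[CH2:2]>>C[C:9]1(C)[N:7]=[N:1][CH2:2][C:6]1(C)C`. The hydroxymethyl member: `C[C:9](C)=[N+:7]=[N-:1].C[C:6](CO)=[CH2:2]>>C[C:9]1(C)[N:7]=[N:1][CH2:2][C@:6]1(C)CO`. The pair shown is made of two reactions of a single class: from left to right as drawn, a 1,3-dipolar cycloaddition of a diazo compound to an alkene each time.

One group on C6 separates the two drawings: the methyl member has a methyl group there, and the hydroxymethyl member has a hydroxymethyl group. The left-hand side of each member holds two molecules. One is the same diazo compound in both, a chain of C9, N7 and N1 in which C9 carries two methyl groups, N7 a positive formal charge and N1 a negative one. The other is an alkene with a double bond between C6 and the methylene end C2; C6 carries a methyl group and the changed group. The right-hand side of each member holds one molecule, a five-membered ring that runs C9, N7, N1, C2, C6 and back to C9, with a double bond between N7 and N1 and with no formal charges. This ring has two bonds that the left-hand side lacks: C9-C6 and N1-C2. C9-N7 drops to a single bond, and C6-C2 drops to a single bond. The changed group stands directly on C6, an atom whose bonds change, on the left-hand side and on the right-hand side alike. In the hydroxymethyl member the oxygen is attached to the group's carbon, and the right-hand side is drawn with one configuration at C6.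

The level B3LYP-D3(BJ)/def2-SVP and the gas phase are common to the four reaction energies; lower means more negative or less positive, and a lower member is named only where the two differ by more than 1.0 kcal/mol; either member's reaction energy is a difference between the separate, relaxed molecules of the two sides: right-hand side less left-hand side; the structures of reactants and products were optimised once, at B3LYP-D3(BJ)/def2-SVP, and their harmonic frequencies come from that level too; each free energy is that of ideal gases at 1 atm and 298.15 K; where two molecules become one, the free motion of two is traded for vibration in one, and the entropy so lost puts the reaction energy in free energy above the electronic one. For the reaction energy in electronic energy the calculation returns -31.2 kcal/mol for the methyl member and -32.7 kcal/mol for the hydroxymethyl member: the hydroxymethyl member is lower in reaction energy by 1.5 kcal/mol. The methyl member's reaction energy in free energy amounts to -11.9 kcal/mol, the hydroxymethyl member's to -12.8 kcal/mol; neither is named as the lower, since 0.9 kcal/mol is too close to call. The hydroxymethyl member's reaction energy less the methyl member's equals the energy of an exchange on paper, in which the hydroxymethyl member's reaction runs forwards and the methyl member's backwards. The step from electronic energy to free energy changes the reaction energy of the methyl member by +19.3 kcal/mol and that of the hydroxymethyl member by +19.9 kcal/mol; the difference reads -1.5 kcal/mol in electronic energy and -0.9 kcal/mol in free energy and so changes by 0.6 kcal/mol. For this class the count runs over 132 pairs, which draw on 150 reactions: signs aside, the median is 17.9 kcal/mol for a reaction energy's shift and 0.4 kcal/mol for a difference's change, and 0.8 kcal/mol bounds the change in eight pairs out of ten; for the 92 pairs that can be ranked in electronic energy, the ranking in free energy is the same in 81, reversed in none and too close to call in 11; this pair was itself counted. Given a further pair from this class, take the difference in free energy to be its value in electronic energy: within 0.8 kcal/mol of that value eight times out of ten; in 81 of the 92 ranked pairs the lower member stays the same; single reaction energies are shifted at least twice as much, 17.9 kcal/mol against 0.4 kcal/mol in the median; what is measured is the change of the kind of energy, not the error of the harmonic treatment. Carried over unchanged, this pair's difference would be off by 0.6 kcal/mol, within the 0.8 kcal/mol allowed; the hydroxymethyl member lies lower in electronic energy, while in free energy no lower member can be named.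

How often such an estimate holds was counted on some computed cases of the class; for further cases it may hold less often.

B3LYP-D3(BJ)/def2-SVP puts the electronic reaction energies too high: on the same geometries ωB97M-V/def2-TZVP gives -39.2 kcal/mol for the methyl member and -40.1 kcal/mol for the hydroxymethyl member.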